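`COC(=O)[CH:1]=[N+:5]=[N-:6].C[C:8](C)=[CH2:9]`

Ring of five atoms, going round: C1, N5, N6, C9, C8, and back to C1. Every bond change of this step sits in that ring. The whole reaction, labelled, for my own reference: `COC(=O)[CH:1]=[N+:5]=[N-:6].C[C:8](C)=[CH2:9]>>COC(=O)[C@@H:1]1[N:5]=[N:6][CH2:9][C:8]1(C)C`.

Two molecules go in. One is methyl diazoacetate, `COC(=O)[CH:1]=[N+:5]=[N-:6]`. Its reacting chain is C1, N5, N6. C1 carries one hydrogen and the ester group, N5 is drawn with a formal positive charge, and N6, the end of the chain, is drawn with a formal negative charge. The other molecule is isobutene, `C[C:8](C)=[CH2:9]`. Its double bond joins C8, which carries two methyl groups, to C9, a methylene end with only hydrogens on it.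

What happens at these atoms: a new bond C1-C8 forms between the ester-bearing carbon and the dimethyl carbon, and a new bond N6-C9 forms between the chain end and the methylene. In the same step C1-N5 drops to a single bond and C8-C9 drops to a single bond. N5 and N6 are drawn double-bonded on both sides of the arrow, and the formal charges are gone from the product. Nothing leaves: every atom of both molecules ends up in the one product.

That product is `COC(=O)[C@@H:1]1[N:5]=[N:6][CH2:9][C:8]1(C)C`, a neutral five-membered ring with a nitrogen-nitrogen double bond in it. Walking round the ring again, C1 still has its hydrogen and the ester group, its ring neighbours are N5 and C8, and it is drawn with one definite configuration. C8 is now a ring carbon with both methyl groups and no hydrogen. So the ester group and the two methyl groups stand on adjacent ring carbons. C9 is still a methylene, now sitting between C8 and N6. The two nitrogens carry no substituents. The carbonyl and the methoxy part of the ester appear unchanged in the drawing.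

As drawn, this reaction is a 1,3-dipolar cycloaddition of a diazo compound to an alkene; a card of that class is counted over 55 such reactions that we have computed ourselves, each with a path that joins its two ends; all of them are computed here along the path that bonds the substituted carbon of the alkene to the carbon end of the dipole, pair a diazo compound with a 1,1-disubstituted alkene, and vary in the group on the diazo carbon and in the second group on the carbon that bears a methyl group. The level is ωB97M-V/def2-TZVP//B3LYP-D3(BJ)/def2-SVP in the gas phase, the energies are electronic, and a barrier counts from the separated molecules. From 13.5 kcal/mol to 24.3 kcal/mol run the middle eight tenths of the card's barriers; the median of all is 18.8 kcal/mol. As an estimate for a member left out, the median of the others has a mean absolute error of 3.3 kcal/mol; for 47% of the members it lies within two kcal/mol. Made without this reaction, the estimate is 18.7 kcal/mol. Its calculated barrier is 22.1 kcal/mol. Among the card's barriers this one lies inside the span that holds eight of ten. At 3.4 kcal/mol too low, the estimate's miss is about as large as the card's mean error of 3.3 kcal/mol. At the saddle point, for C1-C8 eight of ten of the card's reactions have 2.23 Å to 2.31 Å, the card estimates 2.27 Å, and the calculation gives 2.28 Å; for N6-C9 eight of ten of the card's reactions have 2.04 Å to 2.27 Å, the card estimates 2.12 Å, and the calculation gives 2.13 Å. As judged by how far its bonds have changed, the saddle point is early.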